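In `C=CC[N:1]=[N+:6]=[N-:9].C[C:3]#[C:8]Br>>C=CC[n:1]1[n:6][n:9][c:8](Br)[c:3]1C`, an allyl group sits on N1, the nitrogen at one end of the azide, while a methyl group sits on C3 and a bromine atom on C8, the two carbons of the alkyne. The step drawn here, read from left to right, is a 1,3-dipolar cycloaddition of an azide to an alkyne.

The azide `C=CC[N:1]=[N+:6]=[N-:9]` is a chain of three nitrogen atoms, drawn with one double bond between N1 and N6 and another between N6 and N9. N6 carries a formal positive charge and N9, the free end of the chain, a formal negative charge. N1 is bonded to the methylene carbon of the allyl group, and the carbon-carbon double bond at the other end of that group is drawn the same on both sides of the arrow. The alkyne `C[C:3]#[C:8]Br` has its triple bond between C3 and C8, and neither of these carbons bears hydrogen.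

Two bonds form. N1-C3 joins the allyl-bearing end of the azide to the methyl-bearing carbon, and N9-C8 joins the free end of the azide to the bromine-bearing carbon. As drawn, no bond breaks: C3-C8, a triple bond in the alkyne, and N6-N9, a double bond in the azide, both stand as ring bonds on the right of the arrow.

The product `C=CC[n:1]1[n:6][n:9][c:8](Br)[c:3]1C` is a triazole, a five-membered ring of three nitrogen atoms and two carbon atoms, closed by those two new bonds. N1 keeps the allyl group and now bears C3 as well, C8 keeps its bromine atom, and the formal charges of the azide are gone.

Both barriers are electronic energies in the gas phase, counted from the separated molecules, on geometries from B3LYP-D3(BJ)/def2-SVP. At B3LYP-D3(BJ)/def2-SVP this step's barrier is 15.1 kcal/mol, at B3LYP-D3(BJ)/def2-TZVP 18.9 kcal/mol: a move by +3.8 kcal/mol. In its class, 125 steps computed alike, the same change comes to +3.6 kcal/mol in the median and to between +3.0 kcal/mol and +4.8 kcal/mol in eight of ten: this step lies inside that span. A next step of this class computed alike: its barrier at B3LYP-D3(BJ)/def2-SVP plus the class's median, give or take 1.2 kcal/mol, is what to expect at B3LYP-D3(BJ)/def2-TZVP: it held in eight of ten or more of these steps. For this step the sum is 18.7 kcal/mol and the barrier at B3LYP-D3(BJ)/def2-TZVP 18.9 kcal/mol: 0.2 kcal/mol apart, within the allowance.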